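What happens to these two molecules, bond by bond, and how high is the climb?

Let us start with the groups on the reacting atoms in `C[CH3:4].N/[N:5]=[CH:9]\O>>C[CH2:4][CH:9](O)[NH:5]N`. On the left, C4 is one end of ethane, and it carries a methyl group and H4. In the other molecule, C9 carries a hydroxyl group and a double bond to N5, and N5 carries an amino group. Reading across the arrow, C4-C9 forms, H4-N5 forms and C4-H4 breaks, while C9-N5 drops to a single bond. The reacting atoms H4, C4, C9 and N5 form a ring of four atoms at the transition state.

Here is what one would expect from these structures. The forecaster reasoned that all the bond changes would pass through a single transition state, so the path would run in one stage. The forecaster argued that ethane would give no help, with a strong, unpolarised bond at C4 and no lone pair there. It expected the hydroxyl and amino groups to make C9 less electrophilic. It reasoned that the bent route of H4 in the ring would overlap poorly with the orbitals, and that this would make the step very costly. The forecaster expected the basic N5 to pull H4 toward itself before C4 had committed to C9. The forecaster judged that the strong bond being broken and the product's modest stabilisation would put the transition state late.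

Now to the calculation, with two conventions to settle. Unless something else is named, an energy here is an electronic energy at B3LYP-D3(BJ)/def2-SVP in the gas phase, and a barrier is counted from the complex of the two partners. For the bonds, the bond orders are of Wiberg's kind, in the IAO basis.

Take the path from the reactant end and watch H4, C4 and N5: 4% into the stretch of the path in which the bonds change, the electronic energy at B3LYP-D3(BJ)/def2-SVP in the gas phase stands at 39.4 kcal/mol above the complex of the two partners; C4-C9 is 2.39 Å long (bond order 0.02), H4-N5 is 1.73 Å long (0.04), C4-H4 is 1.06 Å long (0.85). The blind forecast that the path would run in one stage holds: the path runs in one stage.

Where does the transition state lie? The transition state lies at 30% of the stretch of the path in which the bonds change.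

How high does that transition state stand? The calculation gives an 87.8 kcal/mol barrier in electronic energy above the complex of the two partners at ωB97M-V/def2-TZVP//B3LYP-D3(BJ)/def2-SVP in the gas phase. Beside it stands an 84.4 kcal/mol barrier in electronic energy above the complex of the two partners at B3LYP-D3(BJ)/def2-SVP in the gas phase. The blind forecast of 55.0 kcal/mol for the barrier in electronic energy above the complex of the two partners at B3LYP-D3(BJ)/def2-SVP in the gas phase came out 29.4 kcal/mol too low.

Now its character by bond order: the blind forecast that the transition state would be late does not hold: the three forming and breaking bonds have made 48% of their change in bond order at the transition state, on average: by that measure (under 40% early, over 60% late) it is central; where it lies on the way, in per cent of the stretch, is another measure. As for the sequence, the blind forecast that H4-N5 would change before C4-C9 along the path has the numbers leaning in its favour: they put H4-N5 ahead, though not by enough on every measure for a firm call.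

Next, watch N5 and H4 once more, with C4 and C9: 49% into the stretch of the path in which the bonds change, the electronic energy at B3LYP-D3(BJ)/def2-SVP in the gas phase stands at 65.3 kcal/mol above the complex of the two partners; C4-C9 is 2.28 Å long (bond order 0.62), H4-N5 is 1.03 Å long (0.82), C4-H4 is 1.96 Å long (0.04). The point at 49% of that stretch is not the path's end: its energy stands 65.0 kcal/mol above the minimum at the product end of the path. Overall, the path shows a reaction energy of 0.3 kcal/mol in electronic energy between the minima at the two ends of the path at B3LYP-D3(BJ)/def2-SVP in the gas phase.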